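Which atoms change their bonds in `[CH2:1]=[N+:2]=[N-:3].CC[C:5](C)=[S:7]>>CC[C@@:5]1(C)[N:3]=[N:2][CH2:1][S:7]1`, and what sits at each reacting atom?

In `[CH2:1]=[N+:2]=[N-:3]`, C1 carries two hydrogens and is double-bonded to N2, the central nitrogen with the formal plus charge, while the terminal N3 bears the formal minus charge. In `CC[C:5](C)=[S:7]`, C5 carries a methyl group and an ethyl group and is double-bonded to S7. As drawn, from left to right, this step is a 1,3-dipolar cycloaddition of a diazo compound to a thiocarbonyl group. Two bonds form: C1-S7 joins the diazo carbon to sulfur, and N3-C5 joins the terminal nitrogen to the thiocarbonyl carbon. C1-N2 drops to a single bond, and so does S7-C5. The product `CC[C@@:5]1(C)[N:3]=[N:2][CH2:1][S:7]1` is a neutral five-membered ring of C1, N2, N3, C5 and S7. Its C5 is a stereocentre, bonded to methyl, ethyl, N3 and S7.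

The level is B3LYP-D3(BJ)/def2-SVP throughout, and the kind of energy is electronic; every structure stays as optimised in the gas phase; a solvent model changes the energy alone; barriers are heights above the separated molecules. This step's barrier is 3.5 kcal/mol in a conductor-like polarizable continuum model of acetonitrile and 2.8 kcal/mol in the SMD (solvation model based on density) continuum model of acetonitrile; the shift with the change of model is -0.7 kcal/mol. With 48 steps of this class counted, the median shift of the barrier is -0.6 kcal/mol; eight of ten lie between -0.9 kcal/mol and -0.1 kcal/mol; this step belongs to those counted and lies within that span. Where a further step of this class comes in, take 0.6 kcal/mol off the value in the conductor-like model of acetonitrile, and the result estimates that step's barrier in the SMD model of acetonitrile; that estimate has a margin of 0.5 kcal/mol (so far does the span reach from its median); what the margin covers is the shift's spread among the counted steps, not a model's error; the margin of this class is larger than half of its median shift (0.5 kcal/mol against 0.6 kcal/mol): in eight of ten counted steps the barrier shifts the same way, by -0.9 kcal/mol at one end and -0.1 kcal/mol at the other. Worked through for this step, 3.5 kcal/mol less 0.6 kcal/mol equals 2.9 kcal/mol, and the calculation in the SMD model of acetonitrile has 2.8 kcal/mol, so that 0.1 kcal/mol lies between the two, inside the margin; without the 0.6 kcal/mol of the rule the gap is 0.7 kcal/mol.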